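Two bonds have to be made in `C=C/[CH:8]=[N+:7](/C)[CH2-:3].Br[C:6]#[CH:1]>>C=C[C@@H:8]1[N:7](C)[CH2:3][CH:1]=[C:6]1Br`, C8-C6 and C3-C1, each joining an end of one molecule to a carbon of the other, and none has to be broken as drawn. One partner is an open-chain dipole with no net charge: N7 carries the positive formal charge and C3, a methylene end, the negative one, and C8 is doubly bonded to N7. C8 bears a vinyl group and one hydrogen, and N7 bears a methyl group. The other partner is bromoacetylene, whose triple bond C6-C1 has bromine on C6 and hydrogen on C1. C8-N7 drops to a single bond and C6-C1 drops to a double bond, and the formal charges on N7 and C3 are gone. New in the product is a five-membered ring of C8, N7, C3, C1 and C6, in which C8 is now a stereocentre and C1 and C6 are the two alkene carbons.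

33 reactions that we have computed ourselves make up a card (a summary in numbers, counted over reactions of one class) of this reaction's class: each is, as drawn, a 1,3-dipolar cycloaddition of an azomethine ylide to an alkyne; all of them pair an azomethine ylide with a terminal alkyne; of each the card counts the path that bonds the substituted carbon of the alkyne to the substituted carbon end of the dipole and takes the dipole in the form with the group on its substituted carbon end trans to its N-methyl group; their size: 8 to 11 non-hydrogen atoms in all. The level is ωB97M-V/def2-TZVP//B3LYP-D3(BJ)/def2-SVP in the gas phase, the energies are electronic, and a barrier counts from the separated molecules. Eight of ten barriers of the card lie between -1.0 kcal/mol and 3.8 kcal/mol; the median is 1.0 kcal/mol. The card checks itself: one member is left out and estimated by the median of the rest, and so each in turn; the mean miss is 1.9 kcal/mol, and for 58% of the members the estimate comes within two kcal/mol. Made without this reaction, the estimate is 1.1 kcal/mol. The calculation on this reaction itself puts the barrier at -0.3 kcal/mol. The minus sign means that the saddle point lies below the separated molecules, which first bind to a complex. This reaction's barrier falls inside the span of eight of ten of the card's barriers. The estimate came out 1.4 kcal/mol too high, a miss smaller than the card's mean error of 1.9 kcal/mol. For the two forming bonds the card keeps two counts: one of the shorter and one of the longer in each reaction; at the saddle point, for the shorter forming bond (C3-C1 here) the card's middle eight tenths run from 2.29 Å to 2.53 Å, the card's estimate is 2.44 Å, the calculated length 2.52 Å; for the longer forming bond (C8-C6 here) the card's middle eight tenths run from 2.52 Å to 2.72 Å, the card's estimate is 2.60 Å, the calculated length 2.61 Å.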